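Read from the structures as drawn, the reaction `CC(C(C)C)=[C:2]=[O:4].CO[C:8](C)=[C:1]=O>>CO[C@@:8]1(C)/[C:2](=C(/C)C(C)C)[O:4][C:1]1=O` places a methoxy group and a methyl group on C8, and a methyl group and an isopropyl group on the carbon next to C2. As drawn, from left to right, this step is a [2+2] cycloaddition of two ketenes to a 4-alkylidene beta-lactone (the diketene type).

Each molecule is a ketene with two substituents on its outer carbon and no hydrogen there. In the isopropyl-bearing ketene, `CC(=[C:2]=[O:4])C(C)C`, C2 is the carbonyl carbon, doubly bonded to O4 on one side and to the carbon with the methyl and isopropyl groups on the other. That substituted carbon carries no label and stands on no list of changing bonds. In the methoxy-bearing ketene, `CO[C:8](C)=[C:1]=O`, C1 is the carbonyl carbon, doubly bonded to its own oxygen and to C8, and C8 holds the methoxy and methyl groups. The two molecules join crosswise, and two bonds form. C8-C2 links the substituted carbon of the methoxy-bearing ketene to the carbonyl carbon of its partner. C1-O4 links the carbonyl carbon of the methoxy-bearing ketene to the oxygen of its partner. C8-C1 drops to a single bond, and C2-O4 drops to a single bond.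

New in `CO[C@:8]1(C)[C:1](=O)[O:4]/[C:2]1=C(\C)C(C)C` is a four-membered ring of C8, C2, O4 and C1. C8 now bears the methoxy group, the methyl group and both ring carbons, which makes it a stereocentre. C2 bears an exocyclic double bond to the carbon with the methyl and isopropyl groups, and C1 bears a carbonyl oxygen.

Counted from the separated molecules: electronic energies, gas phase, geometries from B3LYP-D3(BJ)/def2-SVP throughout. The barrier of this step: 18.7 kcal/mol at M06-2X/def2-TZVP; 16.6 kcal/mol at ωB97M-V/def2-TZVP; the move, -2.1 kcal/mol. Of its class 266 steps are computed alike: for them that move has a median of -0.9 kcal/mol, and eight of ten lie between -1.8 kcal/mol and -0.3 kcal/mol: this step lies under the lower end of that span. A next step of this class computed alike: its barrier at M06-2X/def2-TZVP plus the class's median, give or take 0.9 kcal/mol, is what to expect at ωB97M-V/def2-TZVP: it held in eight of ten or more of these steps. For this step the sum did not come within the allowance: 17.8 kcal/mol, 1.2 kcal/mol from its barrier at ωB97M-V/def2-TZVP.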